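What sits on the reacting atoms? The three-atom partner `[CH:8]#[N+:9][O-:6]` carries nothing but a hydrogen on C8, with N9 formally positive in the middle and O6 formally negative at the other end. In the alkene `CC/[CH:7]=[CH:1]/[N+](=O)[O-]`, C1 bears the nitro group and C7 bears the ethyl group, the two lying trans across the double bond.

Which bonds must change to reach `CC[C@H:7]1[O:6][N:9]=[CH:8][C@@H:1]1[N+](=O)[O-]`? C8-C1 forms and O6-C7 forms, and this closes a ring. The drawn triple bond C8-N9 drops to a double bond, and C1-C7 drops to a single bond. At the transition state the reacting atoms form a ring of five atoms.

How high would one place the climb from the structures alone? The forecaster reasoned that the nitro group makes the alkene a readier partner than a plain alkene would be. It reasoned that the unsubstituted three-atom partner should be reactive. The ethyl group on C7 was expected to stand in the way of the small oxygen end only mildly. From this the forecaster concluded that the barrier should be a low one.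

And the energy of the whole step? The forecaster argued that two pi bonds are exchanged for two sigma bonds, and that the new ring should cost little. It therefore expected a strong release of energy.

A convention comes ahead of any value: energies are given in electronic energy at ωB97M-V/def2-TZVP//B3LYP-D3(BJ)/def2-SVP in the gas phase, unless something else is named, and a barrier is counted from the separated molecules.

What does the saddle point cost? The calculation finds a barrier of 13.2 kcal/mol in electronic energy above the separated molecules at ωB97M-V/def2-TZVP//B3LYP-D3(BJ)/def2-SVP in the gas phase. On the height of the climb, the blind forecast of 9.0 kcal/mol for the barrier in electronic energy above the separated molecules at ωB97M-V/def2-TZVP//B3LYP-D3(BJ)/def2-SVP in the gas phase was 4.2 kcal/mol too low.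

What does the product side give? The ring closure comes with a reaction energy of -47.1 kcal/mol in electronic energy between the separate, relaxed molecules of the two sides at ωB97M-V/def2-TZVP//B3LYP-D3(BJ)/def2-SVP in the gas phase. The blind forecast of -45.0 kcal/mol for the reaction energy in electronic energy between the separate, relaxed molecules of the two sides at ωB97M-V/def2-TZVP//B3LYP-D3(BJ)/def2-SVP in the gas phase was 2.1 kcal/mol too high.

What do other levels make of the same saddle point? Keeping the structures of the saddle point and of the minima on both sides as B3LYP-D3(BJ)/def2-SVP gave them, the barrier in electronic energy above the separated molecules in the gas phase is 9.4 kcal/mol at B3LYP-D3(BJ)/def2-SVP, 11.7 kcal/mol at M06-2X/6-31G(d), 11.2 kcal/mol at PBE0-D3(BJ)/def2-TZVP, 12.9 kcal/mol at ωB97X-D/def2-SVP and 13.2 kcal/mol at ωB97M-V/def2-TZVP.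

How does each stand against the level of the geometries? In the computed values, going from B3LYP-D3(BJ)/def2-SVP to PBE0-D3(BJ)/def2-TZVP//B3LYP-D3(BJ)/def2-SVP, in electronic energy in the gas phase, raises the barrier, counted from the separated molecules, by 1.9 kcal/mol. Next, going from B3LYP-D3(BJ)/def2-SVP to M06-2X/6-31G(d)//B3LYP-D3(BJ)/def2-SVP, in electronic energy in the gas phase, raises the barrier, counted from the separated molecules, by 2.4 kcal/mol. Finally among the levels, going from B3LYP-D3(BJ)/def2-SVP to ωB97X-D/def2-SVP//B3LYP-D3(BJ)/def2-SVP, in electronic energy in the gas phase, raises the barrier, counted from the separated molecules, by 3.6 kcal/mol.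

What does a surrounding medium do? For toluene, going from the gas phase to a conductor-like polarizable continuum model of toluene at B3LYP-D3(BJ)/def2-SVP, in electronic energy, raises the barrier, counted from the separated molecules, by 1.2 kcal/mol, and going from the gas phase to the SMD (solvation model based on density) continuum model of toluene at B3LYP-D3(BJ)/def2-SVP, in electronic energy, raises the barrier, counted from the separated molecules, by 1.4 kcal/mol. For acetonitrile, going from the gas phase to a conductor-like polarizable continuum model of acetonitrile at B3LYP-D3(BJ)/def2-SVP, in electronic energy, raises the barrier, counted from the separated molecules, by 2.3 kcal/mol, and going from the gas phase to the SMD (solvation model based on density) continuum model of acetonitrile at B3LYP-D3(BJ)/def2-SVP, in electronic energy, raises the barrier, counted from the separated molecules, by 1.7 kcal/mol.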